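`C[c:8]1[n:5][n:1][n:6](-c2ccc(-c3cccnc3)cc2)[n:4]1`

A methyl group sits on C8 of the reactant and an aryl group on N6; that aryl group is a benzene ring carrying a pyridine ring at its para position. The central ring is five-membered, with four nitrogen atoms and one carbon atom. The ring neighbours of C8 are N5 and N4, and those of N6 are N1 and N4. The reaction as drawn is `C[c:8]1[n:5][n:1][n:6](-c2ccc(-c3cccnc3)cc2)[n:4]1>>C[C:8]#[N+:4][N-:6]c1ccc(-c2cccnc2)cc1.[N:5]#[N:1]`. As drawn, from left to right, this step is a loss of dinitrogen from a 2,5-disubstituted tetrazole to a nitrile imine. Two bonds break, C8-N5 and N6-N1. N5 and N1 leave as dinitrogen, and C8, N4 and N6 stay linked in the nitrile imine. For what comes below, bond orders are Wiberg bond orders in the IAO basis and charges are IAO charges.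

The forecaster reasoned that the barrier would come from breaking a stabilised ring before the dinitrogen triple bond developed. The forecaster argued that the nitrogen-nitrogen bond of the ring was intrinsically the weaker of the two. It expected N6-N1 to lengthen first, because the aryl group on N6 should stabilise the charge appearing there. C8-N5 would lag, since it should have partial double character and only the methyl group to help it. The forecaster expected one continuous stage through a single transition state. The forecaster judged the step near thermoneutral, and it reasoned that both bonds would be partly broken at the saddle. That transition state should therefore sit centrally on the path.

For the energies along the path, unless something else is named, an energy here is an electronic energy at B3LYP-D3(BJ)/def2-SVP in the gas phase, and a barrier is counted from the minimum at the reactant end of the path. Attention goes to C8-N5 and N6-N1. 25% into the stretch of the path in which the bonds change, the electronic energy at B3LYP-D3(BJ)/def2-SVP in the gas phase stands at 26.6 kcal/mol above the minimum at the reactant end of the path; C8-N5 is 1.40 Å long (bond order 1.14), N6-N1 is 1.81 Å long (0.73). Do N6-N1 and C8-N5 change together or one after the other? The blind forecast that N6-N1 would change before C8-N5 along the path holds: along the path N6-N1 changes before C8-N5. In the calculation, N6-N1 is half changed at 31% of the stretch of the path in which the bonds change, and C8-N5 is half changed at 55% of that stretch.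

Where does the transition state lie? The transition state lies at 60% of that stretch. The blind forecast that the transition state would be central does not hold: judged by how far the bond changes have come, the transition state is late. The calculation assigns this saddle point a barrier in electronic energy above the minimum at the reactant end of the path at B3LYP-D3(BJ)/def2-SVP in the gas phase that comes to 38.6 kcal/mol. Beside it stands a barrier in electronic energy above the minimum at the reactant end of the path at ωB97M-V/def2-TZVP//B3LYP-D3(BJ)/def2-SVP in the gas phase that comes to 46.5 kcal/mol. As for the height, the blind forecast of 40.0 kcal/mol for the barrier in electronic energy above the minimum at the reactant end of the path at B3LYP-D3(BJ)/def2-SVP in the gas phase came out 1.4 kcal/mol too high, which counts as a hit.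

Past the saddle, C8-N5 and N6-N1 come back into view. 76% into the stretch of the path in which the bonds change, the electronic energy at B3LYP-D3(BJ)/def2-SVP in the gas phase stands at 34.3 kcal/mol above the minimum at the reactant end of the path; C8-N5 is 2.06 Å long (bond order 0.23), N6-N1 is 2.31 Å long (0.17). The point at 76% of that stretch is not the path's end: its energy stands 16.4 kcal/mol above the minimum at the product end of the path. Across the step the calculation finds a reaction energy in electronic energy between the minima at the two ends of the path at B3LYP-D3(BJ)/def2-SVP in the gas phase that comes to 17.9 kcal/mol. In electronic energy at this level, the step is more uphill than the forecaster's guess of near thermoneutral. And the shape of the path? The blind forecast that the path would run in one stage holds: the path runs in one stage.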